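Two bonds have to be made in `C=[C:1]1C[C:3]1(C#N)[OH:5].[NH:8]=[CH2:2]>>C=[C:1](C[C:3](C#N)=[O:5])[CH2:2][NH2:8]`, and two broken: C2-C1 forms, N8-H5 forms, C3-C1 breaks, O5-H5 breaks. The steps of its class are taken from two public data sets and computed anew: those in which the same pattern of bonds between the same elements forms, breaks and changes in order. One reactant, `C=[C:1]1C[C:3]1([OH:5])C#N`, is a three-membered carbocycle built from C1, C3 and a ring methylene carbon that carries no label. C1 bears an exocyclic methylene group through a carbon-carbon double bond, and that double bond stands unchanged on both sides of the reaction. C3 bears two substituents: the cyano group and a hydroxyl group, whose oxygen is O5 and whose hydrogen is H5. The other reactant, `[CH2:2]=[NH:8]`, is methanimine: C2 is its carbon, with two hydrogens, and N8 is its nitrogen, with one hydrogen, the two joined by a double bond. Neither C2 nor N8 carries a substituent other than hydrogen. C3-C1 breaks, and the three-membered ring opens. C2-C1 forms, joining the imine carbon to the ring carbon that bears the methylene group. O5-H5 breaks and H5 passes to nitrogen, where N8-H5 forms. C3-O5 rises to a double bond, and C2-N8 drops to a single bond. At the saddle point the reacting atoms form a ring of six atoms, running C1, C3, O5, H5, N8, C2 and back to C1. What is new in `C=[C:1]([CH2:2][NH2:8])C[C:3](=[O:5])C#N` is an open chain: a primary amine at N8, a carbonyl group at C3 beside the cyano group, and C1 as an alkene carbon carrying two methylene arms, C2 and the former ring methylene. Gas phase, electronic energies, barriers from the separated molecules; the geometries come from B3LYP-D3(BJ)/def2-SVP. At M06-2X/def2-TZVP this step's barrier is 27.9 kcal/mol, at ωB97M-V/def2-TZVP 28.2 kcal/mol: a move by +0.3 kcal/mol. That move has a median of +0.6 kcal/mol in its class (130 steps computed alike) and runs from -0.6 kcal/mol to +1.4 kcal/mol in eight of ten: this step lies inside that span. Add the class's median to a barrier at M06-2X/def2-TZVP: in eight of ten or more of these steps the sum lay within 1.2 kcal/mol of the barrier at ωB97M-V/def2-TZVP; on a next step of the class allow for as much. For this step the sum is 28.5 kcal/mol and the barrier at ωB97M-V/def2-TZVP 28.2 kcal/mol: 0.3 kcal/mol apart, within the allowance; with nothing added the two barriers lie 0.3 kcal/mol apart; this step is one of the 130 steps counted.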